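In `CO[B:3](OC)[CH2:1]/[CH:6]=[CH:8]/C.FC[CH:9]=[O:4]>>CO[B:3](OC)[O:4][C@H:9](CF)[C@@H:8](C)[CH:6]=[CH2:1]` you have two bonds to make, C8-C9 and B3-O4, and one to break, C1-B3. The step drawn here, read from left to right, is an allylboration of an aldehyde.

What are the two molecules? The boron compound is `CO[B:3](OC)[CH2:1]/[CH:6]=[CH:8]/C`. B3 bears two methoxy groups and the methylene carbon C1; C1 is joined to C6, and C6 carries a double bond to C8. That double bond is drawn trans, with C1 on one side and the methyl group on C8 on the other. The partner is `FC[CH:9]=[O:4]`, fluoroacetaldehyde. C9 is its aldehyde carbon, double-bonded to O4, and C9 also bears a hydrogen and a fluoromethyl group.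

Which atoms meet? C8, the methyl-bearing end of the double bond, is the carbon that bonds to C9, and O4 is the atom that bonds to B3. What becomes of the double bonds? C6-C1 rises to a double bond, C8-C6 drops to a single bond, and O4-C9 drops to a single bond. How many atoms take part? At the saddle point the reacting atoms C1, B3, O4, C9, C8 and C6 form a ring of six atoms, a chair.

The product is `[CH2:1]=[CH:6][C@H:8](C)[C@@H:9](CF)[O:4][B:3](OC)OC`. Boron now bears three oxygen atoms: O4 and the two methoxy oxygens. C9 bears O4, a hydrogen, the fluoromethyl group and the new link to C8. C8 bears its methyl group, a hydrogen and a terminal vinyl group made up of C6 and C1. C8 and C9 are both drawn as stereocentres.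

Counted from the complex of the two partners: electronic energies, gas phase, geometries from B3LYP-D3(BJ)/def2-SVP throughout. From the separated molecules this step's barrier at B3LYP-D3(BJ)/def2-SVP reads -1.7 kcal/mol: the minus sign means that the saddle point lies below them; they first bind to a complex 10.8 kcal/mol below them, and from that complex the barriers here are counted. One caution: in a basis of this size each partner borrows the other's basis functions once the two are close, which lowers the complex and the transition state by a few kcal/mol against the separated molecules (basis-set superposition). Between B3LYP-D3(BJ)/def2-SVP and ωB97M-V/def2-TZVP this step's barrier moves by +3.9 kcal/mol: from 9.1 kcal/mol to 13.0 kcal/mol. Its class, 112 steps computed alike, has a median of +3.5 kcal/mol for that change, with eight of ten from +2.6 kcal/mol to +4.8 kcal/mol: this step lies inside that span. In eight of ten or more of these steps the class's median, added to the barrier at B3LYP-D3(BJ)/def2-SVP, gave the barrier at ωB97M-V/def2-TZVP to within 1.3 kcal/mol: on a next step of the class computed alike allow for that much. For this step too the sum came within the allowance: 12.6 kcal/mol, 0.4 kcal/mol from its barrier at ωB97M-V/def2-TZVP; without the median added the miss is 3.9 kcal/mol; this step is one of the 112 steps counted.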